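On seeing the structures, the forecaster thought of the five-membered ring before anything else. That ring stands on the left of `CC(C)Cc1ccc(-[c:3]2[n:4][s:6][c:9](=O)[o:7]2)cc1>>CC(C)Cc1ccc([C:3]#[N+:4][S-:6])cc1.O=[C:9]=[O:7]`. Its five atoms are C3, N4, S6, C9 and O7. C3 carries the isobutylphenyl group and is joined to N4 and to O7, N4 is joined to S6, S6 is joined to C9, and O7 links C9 back to C3. C9 also carries a doubly drawn oxygen outside the ring. On the right of the arrow C3 and N4 are drawn with a triple bond, N4 bears a formal positive charge and S6 a formal negative one at the end of the chain. C9 leaves with O7 and its other oxygen as carbon dioxide. Two bonds break, C3-O7 and S6-C9.

As drawn, from left to right, this step is a loss of carbon dioxide from a 1,3,4-oxathiazol-2-one to a nitrile sulfide.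

What should the climb look like, seen from the drawing alone? The forecaster reasoned that the nitrile sulfide would be a high-energy species. It expected the barrier to carry that cost. The forecaster expected the isobutylphenyl group to ease the climb a little, since it should support the cationic character growing on C3.

And what should the two breaking bonds do? The forecaster judged that S6-C9 would be the weaker and longer of the two. It reasoned that the soft sulfur should take up negative charge readily, and that this bond should stretch the more at the saddle point. The forecaster expected C3-O7 to resist, since conjugation with the ring nitrogen and the aryl group should give it partial double-bond character. That bond should be stretched less.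

Where on the path should the saddle point lie? The forecaster pictured a nitrile part not yet straight and a carbon dioxide fragment still bent. The forecaster concluded that the transition state would be central.

How high is the climb, then? Barriers are counted from the reactant at its lowest located minimum; unless something else is named they are given in electronic energy, in the gas phase, at ωB97M-V/def2-TZVP//B3LYP-D3(BJ)/def2-SVP. For the whole change the calculation sets out a reaction energy of 21.7 kcal/mol in electronic energy between the separate, relaxed molecules of the two sides at ωB97M-V/def2-TZVP//B3LYP-D3(BJ)/def2-SVP in the gas phase. The climb itself comes out as a 41.0 kcal/mol barrier in electronic energy above the reactant at its lowest located minimum at ωB97M-V/def2-TZVP//B3LYP-D3(BJ)/def2-SVP in the gas phase. The blind forecast of 38.0 kcal/mol for the barrier in electronic energy above the reactant at its lowest located minimum at ωB97M-V/def2-TZVP//B3LYP-D3(BJ)/def2-SVP in the gas phase was 3.0 kcal/mol too low.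

That settles the height, and the geometry of the breaking bonds is the next matter. What happens to C3-O7 on the way up? The optimised path takes this bond from a C3-O7 distance of 1.37 Å at the reactant end of the path to a C3-O7 distance of 2.05 Å at the transition state. The forecast of 1.85 Å for C3-O7 was 0.20 Å too short.

The other breaking bond comes next. The computed path carries S6-C9 from an S6-C9 distance of 1.79 Å at the reactant end of the path to an S6-C9 distance of 2.19 Å at the transition state. The forecast of 2.35 Å for S6-C9 was 0.16 Å too long. The guess that S6-C9 would stretch more than C3-O7 does not hold.

Where does the charge sit as the ring opens? By bond order is meant the Wiberg bond order in the IAO basis, by charge the IAO charge, at B3LYP-D3(BJ)/def2-SVP. The ring sulfur shows 0.35 e on S6 at the reactant end of the path and then 0.11 e on S6 at the transition state. The ring oxygen shows -0.30 e on O7 at the reactant end of the path and then -0.44 e on O7 at the transition state. The carbonyl carbon has 0.37 e on C9 at the reactant end of the path and then 0.51 e on C9 at the transition state. The carbon that bears the aryl group has 0.32 e on C3 at the reactant end of the path and then 0.30 e on C3 at the transition state.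

What of C3-N4 and C9-O7, the links of the two products? The saddle point has a C3-N4 bond order of 2.22 at the transition state and a C9-O7 bond order of 1.54.

Does the ring open in one stretch of the path or in several? The path has a single stage.

Which of the breaking bonds has come further? The saddle point carries a C3-O7 bond order of 0.27 at the transition state and an S6-C9 bond order of 0.53. C3-O7 stands at 74% of its change in bond order, and S6-C9 stands at 49% of its change in bond order. C3-O7 is further along than S6-C9 at the transition state, with a synchronicity of 0.80 at the transition state.

One question remains, the place of the saddle point on the path as a whole. On average the two breaking bonds stand at 62% of their change in bond order at the transition state. The blind forecast that the transition state would be central does not hold: the transition state is late.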